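On the furan `Cl[c:2]1[cH:9][cH:6][cH:4]o1`, a chlorine sits on C2, and the ring oxygen joins C2 to C4, which carries only hydrogen. The partner is `[CH2:8]=[C:7](Br)C(=O)OC` in the bromo member and `[CH2:8]=[C:7](F)C(=O)OC` in the fluoro member: an alkene whose C7 bears an ester group and a halogen, and whose C8 is a bare methylene end. Two bonds form, C2-C7 and C4-C8. The one change, bromine in place of fluorine, sits on C7, an atom that gains a bond, and the partner across that bond is the chlorine-bearing C2.

What should the swap of halogen do? The forecaster reasoned that fluorine would feed its lone pairs into the alkene and partly offset the activation of the dienophile. It argued that bromine would mix its antibonding carbon-bromine orbital with the alkene and lower the acceptor level, but it was mistaken about the mixing, as that orbital lies in the alkene's plane, orthogonal to the π system. It also argued that bromine should stabilise an electron deficiency developing at C7, again a mistake, as that carbon, α to the ester, tends to gain electron density in such an addition. Bromine's soft electron cloud should add attractive contact with the furan ring. The forecaster expected the bromo member to have the lower barrier, and it guessed a size for the gap.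

Unless something else is named, an energy here is an electronic energy at ωB97M-V/def2-TZVP on geometries from B3LYP-D3(BJ)/def2-SVP in the gas phase, and a barrier is counted from the separated molecules. On the order of the two barriers, the blind forecast that the bromo member would have the lower barrier holds: the barrier in electronic energy above the separated molecules at ωB97M-V/def2-TZVP//B3LYP-D3(BJ)/def2-SVP in the gas phase for the bromo member, 17.8 kcal/mol, is lower than that for the fluoro member, 19.6 kcal/mol. The blind forecast of 1.5 kcal/mol for the gap by which the bromo member would lie below the other, both barriers taken in electronic energy above the separated molecules at ωB97M-V/def2-TZVP//B3LYP-D3(BJ)/def2-SVP in the gas phase, came out 0.3 kcal/mol too small, which counts as a hit. Stated from one member to the other, the barrier in electronic energy above the separated molecules at ωB97M-V/def2-TZVP//B3LYP-D3(BJ)/def2-SVP in the gas phase of the bromo member lies 1.8 kcal/mol below that of the fluoro member.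

What does each transition state look like? The reacting atoms form a ring of six atoms in each, on an exo path, with the ester carbonyl s-cis to the reacting double bond beside it. The bond to ask about is C2-C7, the one that closes on the carbon bearing the halogen, and then C4-C8 at the methylene end. Bond orders are Wiberg bond orders in the IAO basis, at B3LYP-D3(BJ)/def2-SVP. For these two bonds, the two members are about the same in the mean share of their change in bond order that the two forming bonds have made, the share of its change in bond order that C2-C7 has made and the share of its change in bond order that C4-C8 has made, all at the transition state. Within each member, C4-C8 is further along than C2-C7 at the transition state of the bromo member, and C4-C8 is further along than C2-C7 at the transition state of the fluoro member. Placed along the path, the transition state is central in both members.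

How evenly do the two bonds move? The synchronicity at the transition state of the fluoro member, 0.67, is larger than that at the transition state of the bromo member, 0.56.

Where does the step end? In the oxygen-bridged products, `COC(=O)[C@:7]1(Br)[CH2:8][C@H:4]2[CH:6]=[CH:9][C@:2]1(Cl)O2` and `COC(=O)[C@:7]1(F)[CH2:8][C@H:4]2[CH:6]=[CH:9][C@:2]1(Cl)O2`, C9-C6 rises to a double bond, while C2-C9, C6-C4 and C7-C8 each drop to a single bond. For the two ends of the step, the reaction energy in electronic energy between the separate, relaxed molecules of the two sides at ωB97M-V/def2-TZVP//B3LYP-D3(BJ)/def2-SVP in the gas phase for the fluoro member, -15.9 kcal/mol, is lower than that for the bromo member, -14.8 kcal/mol.

Finally, the barrier in electronic energy above the separated molecules at B3LYP-D3(BJ)/def2-SVP in the gas phase for the bromo member, 12.1 kcal/mol, is lower than that for the fluoro member, 14.4 kcal/mol.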